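Take this structure: `c1cc(F)ccc1-c1c(cnc(n1)[CH2:4][C@@:1]1([OH:7])[CH2:3][CH2:9][C@H:8]([CH2:2][CH2:6]1)[OH:5])-c1ccc(S(C)(=O)=O)cc1`. Start at the methylsulfonyl group and walk across its benzene ring to the pyrimidine, which also carries a fluorophenyl ring. Leave the pyrimidine through the methylene C4, and you land on C1, a ring carbon that also holds the hydroxyl O7. Across the ring from C1, C8 holds the hydroxyl O5. What moves here? The step is a cyclohexane ring passing out of its chair. The atoms to watch are C1-C6-C2-C8-C9-C3. How does that ring stand at the start? In the chair, C4 on C1 is equatorial, O7 on C1 is axial and O5 on C8 is axial. A chair with an axial group need not be the lower of the ring's two chairs. Where do the figures in this account come from? The source of both geometries and energies is a neural network potential, OrbMol v2.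

The forecaster took the parent cyclohexane ring as a yardstick and judged that the arm at C4 sat comfortably from the outset. Mild gauche contacts between the hydroxyls and ring hydrogens seemed to lift the start, and twisting looked likely to relieve some of that, pulling both the barrier and the end form down a little. With the hydroxyls on opposite faces, a bridging hydrogen bond between O7 and O5 was ruled out, leaving the end form without any large gain. O7 could still donate to a pyrimidine nitrogen through a contact running via C4, but the changing torsions around C1 might weaken it during the passage, and the quaternary centre would stiffen those torsions, which together offset part of the relief. The forecaster therefore settled on a barrier slightly under the parent's and an end form a little under the parent's as well. The remote aryl groups were judged to play no part.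

What did the calculation find? A chair stands at the start and a twist-boat at the end. The potential was built to copy ωB97M-V with def2-TZVPD. The total pucker of the ring goes from 0.57 Å in the chair to 0.58 Å at the top and to 0.79 Å in the twist-boat. The step stops short of the inverted chair, which was left out. Now for the energies, and first their footing. Gas-phase electronic energy is meant, measured from the starting form. The step crosses a barrier of 11.1 kcal/mol. The barrier belongs to one starting conformer. The second minimum sits 5.1 kcal/mol above the first. The twist-boat sits behind a return barrier of 6.0 kcal/mol. How did the forecast fare? The guess of 10.0 kcal/mol for the barrier lay 1.1 kcal/mol too low. For the end minus the start the guess came to 5.0 kcal/mol, 0.1 kcal/mol too low.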